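I start with the drawing and commit to what it shows. Take the methylsulfonyl member first: `CS(=O)(=O)[N:2]=[N+:6]=[N-:4].C[C:3]#[C:1]c1ccoc1>>CS(=O)(=O)[n:2]1[n:6][n:4][c:3](C)[c:1]1-c1ccoc1`. The azide `CS(=O)(=O)[N:2]=[N+:6]=[N-:4]` carries a methylsulfonyl group on N2. The alkyne `C[C:3]#[C:1]c1ccoc1` has a furan ring on C1 and a methyl group on C3. Now the cyanomethyl member: `N#CC[N:2]=[N+:6]=[N-:4].C[C:3]#[C:1]c1ccoc1>>C[c:3]1[n:4][n:6][n:2](CC#N)[c:1]1-c1ccoc1`. Its azide `N#CC[N:2]=[N+:6]=[N-:4]` has a cyanomethyl group on N2, and the alkyne stays the same. The one change sits directly on N2, an atom that forms a new bond. N2-C1 forms and N4-C3 forms in the same step.

What would one expect from these structures? The forecaster reasoned that the furan ring would raise the occupied level of the alkyne. It expected the cyano group to act only by induction through the methylene. The forecaster thought the sulfonyl group on N2 would lower the empty level of the azide much further. It reasoned that the frontier gap would be smaller in the methylsulfonyl pair. The forecaster concluded that the methylsulfonyl member would have the lower barrier, and that the gap would be moderate.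

I need a convention for the energies: unless the sentence names something else, read every energy as electronic energy at ωB97M-V/def2-TZVP on geometries from B3LYP-D3(BJ)/def2-SVP in the gas phase and every barrier as measured from the separated molecules. The blind forecast that the methylsulfonyl member would have the lower barrier does not hold: the barrier in electronic energy above the separated molecules at ωB97M-V/def2-TZVP//B3LYP-D3(BJ)/def2-SVP in the gas phase for the methylsulfonyl member, 20.9 kcal/mol, is higher than that for the cyanomethyl member, 18.7 kcal/mol. On the size of the gap, the blind forecast of 2.5 kcal/mol for the gap by which the methylsulfonyl member would lie below the other, both barriers taken in electronic energy above the separated molecules at ωB97M-V/def2-TZVP//B3LYP-D3(BJ)/def2-SVP in the gas phase, came out 4.7 kcal/mol too large. As one difference between the two members, the barrier in electronic energy above the separated molecules at ωB97M-V/def2-TZVP//B3LYP-D3(BJ)/def2-SVP in the gas phase of the methylsulfonyl member lies 2.2 kcal/mol above that of the cyanomethyl member.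

Now I look inside each transition state. By bond order is meant the Wiberg bond order in the IAO basis, at B3LYP-D3(BJ)/def2-SVP. The transition state is early in both members. The group stands on N2. The next bond to ask about is N2-C1. The two members are about the same in the mean share of their change in bond order that the two forming bonds have made and the share of its change in bond order that N2-C1 has made, all at the transition state.

I move to the other new bond, N4-C3. N4-C3 has made 28% of its change in bond order at the transition state of the methylsulfonyl member. For the other member, N4-C3 has made 23% of its change in bond order at the transition state of the cyanomethyl member. At the transition state of the cyanomethyl member, N4-C3 and N2-C1 are about equally far along.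

How evenly do the two forming bonds change in each member? The synchronicity at the transition state of the cyanomethyl member, 0.92, is larger than that at the transition state of the methylsulfonyl member, 0.75.

Where does each step end? The reaction energy in electronic energy between the separate, relaxed molecules of the two sides at ωB97M-V/def2-TZVP//B3LYP-D3(BJ)/def2-SVP in the gas phase for the methylsulfonyl member, -63.3 kcal/mol, is higher than that for the cyanomethyl member, -73.0 kcal/mol.

I finish with a final look at the two barriers: the barrier in electronic energy above the separated molecules at B3LYP-D3(BJ)/def2-SVP in the gas phase for the cyanomethyl member, 13.3 kcal/mol, and that for the methylsulfonyl member, 13.1 kcal/mol, are about the same.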